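Let us put on the board what the forecaster looked at: `OC(C[CH3:4])[CH:3]([OH:2])[CH:10]=[O:5]>>OC(C[CH2:4][CH2:10][OH:5])[CH:3]=[O:2]`. The forecaster reasoned that the formyl carbon C10 should move from C3 to the terminal methyl carbon C4 and that the two carbons should swap their oxidation states. The forecaster pictured a single concerted rearrangement over many centres.

Before we follow that thought, we read the drawing. On the left, C3 carries the hydroxyl oxygen O2 with its hydrogen H2, C10 is the formyl carbon with O5, and C4 is the methyl carbon holding H4. On the right, C3 is the new aldehyde carbon, and C10 is a hydroxymethyl carbon attached to C4. Three bonds form, O5-H2, C10-H4 and C10-C4, and three break, O2-H2, C10-C3 and C4-H4. C3-O2 rises to a double bond, and C10-O5 drops to a single bond.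

The forecaster expected C10-C3 to stretch a long way before C10 could reach C4. It expected a strong carbon-hydrogen bond of the methyl group to break in the same motion. The forecaster reasoned that no acid or base assistance would be at hand and that the transfer of hydrogen from the methyl carbon would be the limiting cost. At the transition state, C10-C3 should be largely broken but still interacting. The new C10-H4 bond should be partially formed. The forecaster reasoned that bond breaking and bond making would be about equally advanced and that the step would be close to thermoneutral, so the transition state should be central.

Now we turn to the calculation. For the heights on this board, energies are given in electronic energy at ωB97M-V/def2-TZVP//B3LYP-D3(BJ)/def2-SVP in the gas phase, unless something else is named, and a barrier is counted from the minimum at the reactant end of the path. The saddle point has a single imaginary frequency of 1013i cm-1. C4-H4 makes up 69% of the stretching of the several forming and breaking bonds in the imaginary mode, and C10-H4 makes up 11% of the stretching of the several forming and breaking bonds in the imaginary mode.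

What separates the two ends of the step? We write down a 1.8 kcal/mol reaction energy in electronic energy between the minima at the two ends of the path at ωB97M-V/def2-TZVP//B3LYP-D3(BJ)/def2-SVP in the gas phase. And how high is the climb? The calculation gives an 83.7 kcal/mol barrier in electronic energy above the minimum at the reactant end of the path at ωB97M-V/def2-TZVP//B3LYP-D3(BJ)/def2-SVP in the gas phase. The blind forecast of 78.0 kcal/mol for the barrier in electronic energy above the minimum at the reactant end of the path at ωB97M-V/def2-TZVP//B3LYP-D3(BJ)/def2-SVP in the gas phase was 5.7 kcal/mol too low.

Let us take the bonds at C10 one at a time. For the bond to the migrating hydrogen, we write up C10-H4 measuring 1.10 Å at the product end of the path, then C10-H4 measuring 1.21 Å at the transition state. The forecast of 1.45 Å for C10-H4 was 0.24 Å too long. Turning to the old carbon-carbon link, we set C10-C3 measuring 1.51 Å at the reactant end of the path beside C10-C3 measuring 1.90 Å at the transition state. The forecast of 2.25 Å for C10-C3 was 0.35 Å too long. At the methyl carbon the optimised saddle point has C4-H4 measuring 1.36 Å and C10-C4 measuring 1.82 Å.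

Next we need a common measure for all the bonds, and here the charges are IAO charges and the bond orders are of Wiberg's kind, in the IAO basis, at B3LYP-D3(BJ)/def2-SVP. Let us look at two atoms that meet. C10 carries 0.25 e on C10 at the reactant end of the path and -0.06 e on C10 at the transition state. H4 carries 0.11 e on H4 at the reactant end of the path and 0.28 e on H4 at the transition state.

How far has each bond come? We start with H2, passing between the two oxygens: O2-H2 has made 84% of its change in bond order, and O5-H2 has made 84% of its change in bond order. Along the path O5-H2 and O2-H2 change together. For H4, C4-H4 has made 68% of its change in bond order at the transition state, and C10-H4 has made 55% of its change in bond order. For the carbon skeleton, C10-C4 has made 54% of its change in bond order, and C10-C3 has made 42% of its change in bond order. On the sequence, along the path O2-H2 changes before C4-H4, and along the path C10-C3 lags behind O2-H2. The path runs in one stage. On average the several forming and breaking bonds stand at 64% of their change in bond order at the transition state. The blind forecast that the transition state would be central does not hold: this is a late transition state.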